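`c1ccc(-c2ccc[c:4]([N+:6]#[C-:1])c2)cc1`

Two bonds concern us, C4-N6 and C4-C1, and we write the step on the board with its labels: `c1ccc(-c2ccc[c:4]([N+:6]#[C-:1])c2)cc1>>c1ccc(-c2ccc[c:4]([C:1]#[N:6])c2)cc1`. Reading from left to right, C4-N6 breaks and C4-C1 forms. C1 and N6 stay joined by a triple bond on both sides. On the left, N6 carries the formal plus charge and C1 the formal minus, and on the right neither atom carries a formal charge. C4 is a carbon of a six-membered ring, and one ring carbon lies between C4 and the carbon that bears the phenyl group. The step drawn here, read from left to right, is a rearrangement of an isocyanide to a nitrile.

We have the saddle point and the minima on both sides optimised at B3LYP-D3(BJ)/def2-SVP, in the gas phase. Every other level here is a single point on those geometries. So we have two questions for the board. How high is the barrier for this exchange of partners at C4? And how far does that number differ from level to level?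

We need a convention before we write any energy down. Energies are given in electronic energy at B3LYP-D3(BJ)/def2-SVP in the gas phase, unless something else is named, and a barrier is counted from the reactant at its lowest located minimum. Our starting value is a barrier in electronic energy above the reactant at its lowest located minimum at B3LYP-D3(BJ)/def2-SVP in the gas phase that comes to 42.2 kcal/mol. Two of the single points share the basis set of the optimisation. One of them returns a barrier in electronic energy above the reactant at its lowest located minimum at PBE0-D3(BJ)/def2-SVP//B3LYP-D3(BJ)/def2-SVP in the gas phase that comes to 41.2 kcal/mol. The other returns a barrier in electronic energy above the reactant at its lowest located minimum at ωB97X-D/def2-SVP//B3LYP-D3(BJ)/def2-SVP in the gas phase that comes to 42.2 kcal/mol. Two further levels share a second basis set. The first of this pair comes with a barrier in electronic energy above the reactant at its lowest located minimum at ωB97X-D/6-311+G(d,p)//B3LYP-D3(BJ)/def2-SVP in the gas phase that comes to 38.4 kcal/mol. Its neighbour on the board comes with a barrier in electronic energy above the reactant at its lowest located minimum at M06-2X/6-311+G(d,p)//B3LYP-D3(BJ)/def2-SVP in the gas phase that comes to 37.4 kcal/mol. The remaining level has a basis set of its own. There we write a barrier in electronic energy above the reactant at its lowest located minimum at ωB97M-V/def2-TZVP//B3LYP-D3(BJ)/def2-SVP in the gas phase that comes to 37.2 kcal/mol.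

Now the other column on the board: how far apart in energy do the two drawn structures lie? We write down a -19.2 kcal/mol reaction energy in electronic energy between the separate, relaxed molecules of the two sides at B3LYP-D3(BJ)/def2-SVP in the gas phase. In the order we used for the barriers, next comes a -19.8 kcal/mol reaction energy in electronic energy between the separate, relaxed molecules of the two sides at PBE0-D3(BJ)/def2-SVP//B3LYP-D3(BJ)/def2-SVP in the gas phase. Beside it stands a -18.8 kcal/mol reaction energy in electronic energy between the separate, relaxed molecules of the two sides at ωB97X-D/def2-SVP//B3LYP-D3(BJ)/def2-SVP in the gas phase. We add a -20.9 kcal/mol reaction energy in electronic energy between the separate, relaxed molecules of the two sides at ωB97X-D/6-311+G(d,p)//B3LYP-D3(BJ)/def2-SVP in the gas phase. Then comes a -19.7 kcal/mol reaction energy in electronic energy between the separate, relaxed molecules of the two sides at M06-2X/6-311+G(d,p)//B3LYP-D3(BJ)/def2-SVP in the gas phase. The column closes with a -19.7 kcal/mol reaction energy in electronic energy between the separate, relaxed molecules of the two sides at ωB97M-V/def2-TZVP//B3LYP-D3(BJ)/def2-SVP in the gas phase.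

We return to the barriers and set each single point against the level of the geometry, keeping the same order. We begin with the pair on the basis set of the optimisation. Going from B3LYP-D3(BJ)/def2-SVP to PBE0-D3(BJ)/def2-SVP//B3LYP-D3(BJ)/def2-SVP, in electronic energy in the gas phase, moves the barrier, counted from the reactant at its lowest located minimum, by 0.9 kcal/mol, which counts as about the same. Beside that entry, going from B3LYP-D3(BJ)/def2-SVP to ωB97X-D/def2-SVP//B3LYP-D3(BJ)/def2-SVP, in electronic energy in the gas phase, moves the barrier, counted from the reactant at its lowest located minimum, by 0.0 kcal/mol, which counts as about the same. Now we take the pair on the second basis set. Here, going from B3LYP-D3(BJ)/def2-SVP to ωB97X-D/6-311+G(d,p)//B3LYP-D3(BJ)/def2-SVP, in electronic energy in the gas phase, lowers the barrier, counted from the reactant at its lowest located minimum, by 3.8 kcal/mol. Next on the board, going from B3LYP-D3(BJ)/def2-SVP to M06-2X/6-311+G(d,p)//B3LYP-D3(BJ)/def2-SVP, in electronic energy in the gas phase, lowers the barrier, counted from the reactant at its lowest located minimum, by 4.7 kcal/mol. At the end of the column, going from B3LYP-D3(BJ)/def2-SVP to ωB97M-V/def2-TZVP//B3LYP-D3(BJ)/def2-SVP, in electronic energy in the gas phase, lowers the barrier, counted from the reactant at its lowest located minimum, by 5.0 kcal/mol.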